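Note to self on this step, as drawn: `C[C:4](C)=[N+:3]=[N-:2].CC[C:6]#[C:8]C>>CC[C:6]1=[C:8](C)[N:2]=[N:3][C:4]1(C)C`.

The forecaster reasoned at once from C4: the two methyl groups there would make that carbon the nucleophilic end of the dipole, and it thought that N2 would be the electrophilic end.

As drawn, from left to right, this step is a 1,3-dipolar cycloaddition of a diazo compound to an alkyne. Partner A is `C[C:4](C)=[N+:3]=[N-:2]`, which bears N2, N3 and C4, and partner B is `C[C:8]#[C:6]CC`, which bears C6 and C8.

Reading the drawing: N2, N3 and C4 form a chain, with N3 in the middle and the two methyl groups on C4. C6 and C8 are the triple-bonded carbons, with an ethyl group on C6 and a methyl group on C8. Two bonds must form, C4-C6 and N2-C8, and that closes a five-membered ring of C4, N3, N2, C8 and C6. In the drawn product C6 and C8 are joined by a double bond, N2 and N3 by another, and C4-N3 is a single bond.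

Back to the forecast, and to the barrier. The forecaster judged the alkyne to be neither electron-rich nor electron-poor. It reasoned that such unactivated partners would make the step fairly demanding. It expected the two methyl groups on C4 to push the barrier up, and it expected the groups on the alkyne to add to that. The forecaster argued that the diazo compound would be a reactive dipole, which should pull the other way.

Then the lengths. The forecaster reasoned that the two methyl groups would raise the carbon end of the dipole in energy, so that end should engage the alkyne more strongly. It expected C4-C6 to be the shorter of the two forming bonds at the transition state. It thought the two methyl groups would lengthen that distance somewhat all the same.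

Last, the position on the path. The forecaster reasoned that both forming distances would remain far from their final values. It thought the alkyne would remain close to linear. It reasoned that a strongly exothermic reaction would go with that picture. It concluded that the transition state would be early.

Now the calculation, starting with the frontier orbitals. On one molecule it places the HOMO of partner A at -5.4 eV at B3LYP-D3(BJ)/def2-SVP and the LUMO of partner A at -1.0 eV at B3LYP-D3(BJ)/def2-SVP. On the other it places the HOMO of partner B at -6.7 eV at B3LYP-D3(BJ)/def2-SVP and the LUMO of partner B at 1.2 eV at B3LYP-D3(BJ)/def2-SVP. Across the pair, the gap from the HOMO of partner B to the LUMO of partner A at B3LYP-D3(BJ)/def2-SVP, 5.7 eV, is smaller than the gap from the HOMO of partner A to the LUMO of partner B at B3LYP-D3(BJ)/def2-SVP, 6.6 eV.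

How high is the step? What follows is electronic energy at ωB97M-V/def2-TZVP on geometries from B3LYP-D3(BJ)/def2-SVP in the gas phase, with each barrier counted from the complex of the two partners, wherever nothing else is named. One set of structures, the saddle point and the minima on both sides as optimised at B3LYP-D3(BJ)/def2-SVP, gives a barrier in electronic energy above the complex of the two partners in the gas phase of 17.4 kcal/mol at B3LYP-D3(BJ)/def2-SVP, 16.2 kcal/mol at B3LYP-D3(BJ)/6-31G(d), 20.7 kcal/mol at M06-2X/def2-TZVP, 16.8 kcal/mol at PBE0-D3(BJ)/def2-SVP and 19.0 kcal/mol at ωB97M-V/def2-TZVP. The blind forecast of 19.0 kcal/mol for the barrier in electronic energy above the complex of the two partners at ωB97M-V/def2-TZVP//B3LYP-D3(BJ)/def2-SVP in the gas phase proved exactly right, which counts as a hit. The far end of the path comes with a reaction energy that comes to -54.3 kcal/mol between the minima at the two ends of the path, in electronic energy at ωB97M-V/def2-TZVP//B3LYP-D3(BJ)/def2-SVP in the gas phase.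

How far apart are the reacting atoms at the saddle point? The carbon-carbon contact comes out as a C4-C6 distance of 2.32 Å at the transition state. The forecast of 2.25 Å for C4-C6 proved 0.07 Å too short, which counts as a hit. For comparison, the path ends on a C4-C6 distance of 1.51 Å at the product end of the path.

The other contact comes out as an N2-C8 distance of 2.30 Å at the transition state. The forecast of 2.55 Å for N2-C8 proved 0.25 Å too long. Here the path ends on an N2-C8 distance of 1.44 Å at the product end of the path.

And how much bond has been made there? By bond order is meant the Wiberg bond order in the IAO basis, by charge the IAO charge, at B3LYP-D3(BJ)/def2-SVP. For the forming pair, the bond order of C4-C6 at the transition state, 0.27, and that of N2-C8, 0.24, are about the same. The bonds of the two partners carry a bond order of 1.28 for C4-N3 at the transition state, a bond order of 2.50 for C6-C8 and a bond order of 2.26 for N3-N2. C4-C6 has made 27% of its change in bond order, and N2-C8 has made 23% of its change in bond order. On average the two forming bonds stand at 25% of their change in bond order. The blind forecast that the transition state would be early holds: the transition state is early.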